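What sits on the reacting atoms? The step as drawn is `CC[C:3]1=[CH:1][C@:4](C)([C:6](=O)OC)[CH:5]=[CH:2]1>>CC[C:3]1=[CH:2][CH:5]=[C:4](C)[C@H:1]1[C:6](=O)OC`. In the reactant C4 is a ring carbon with no hydrogen, and it bears a methyl group and the ester group, joined through the ester carbon C6. Its ring neighbours are C1 and C5, each with one hydrogen. C1 is doubly bonded to C3, which bears the ethyl group, and C5 is doubly bonded to C2. In the product C6 stands on C1, and C4 bears the methyl group alone. So C6-C4 breaks and C6-C1 forms. The drawn double bonds move as well: C1-C3 drops to a single bond, C2-C5 drops to a single bond, C4-C5 rises to a double bond and C3-C2 rises to a double bond.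

The step drawn here, read from left to right, is a [1,5]-sigmatropic shift of an acyl group around a cyclopentadiene ring.

What would one guess from the structures alone? The forecaster reasoned that the carbonyl pi system could spread charge in a bridged transition state. It expected the ester group to move with a barrier above that of a hydrogen shift and beneath that of an alkyl shift. The product should be the more stable isomer. The forecaster reasoned that a methyl group on a doubly bonded ring carbon would give a more substituted double bond. It reasoned that the methyl and ester groups would no longer share one carbon.

What has to be fixed before any number means anything? Unless something else is named, an energy here is an electronic energy at ωB97M-V/def2-TZVP on geometries from B3LYP-D3(BJ)/def2-SVP in the gas phase, and a barrier is counted from the reactant at its lowest located minimum. How high is the saddle point? The calculation gives a 31.1 kcal/mol barrier in electronic energy above the reactant at its lowest located minimum at ωB97M-V/def2-TZVP//B3LYP-D3(BJ)/def2-SVP in the gas phase. The blind forecast of 27.0 kcal/mol for the barrier in electronic energy above the reactant at its lowest located minimum at ωB97M-V/def2-TZVP//B3LYP-D3(BJ)/def2-SVP in the gas phase lies 4.1 kcal/mol under the calculated value.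

Is that the only figure a chemist needs to ask about? Vibrations enter with a 29.7 kcal/mol barrier in electronic energy with zero-point energy above the reactant at its lowest located minimum at ωB97M-V/def2-TZVP//B3LYP-D3(BJ)/def2-SVP in the gas phase. Thermal terms bring a 29.6 kcal/mol barrier in enthalpy above the reactant at its lowest located minimum at ωB97M-V/def2-TZVP//B3LYP-D3(BJ)/def2-SVP in the gas phase. One step further stands a 30.0 kcal/mol barrier in free energy (harmonic, 1 atm) above the reactant at its lowest located minimum at ωB97M-V/def2-TZVP//B3LYP-D3(BJ)/def2-SVP in the gas phase. The treatment of low modes after Grimme gives each vibration an entropy between that of a harmonic oscillator and that of a free rotor, the softer vibration lying closer to the rotor, while zero-point energy and enthalpy stay harmonic. That treatment brings a 29.8 kcal/mol barrier in free energy (low modes after Grimme, 1 atm) above the reactant at its lowest located minimum at ωB97M-V/def2-TZVP//B3LYP-D3(BJ)/def2-SVP in the gas phase. For the standard state, the harmonic treatment gives a 30.0 kcal/mol barrier in free energy (harmonic, 1 M) above the reactant at its lowest located minimum at ωB97M-V/def2-TZVP//B3LYP-D3(BJ)/def2-SVP in the gas phase, and the treatment of low modes gives a 29.8 kcal/mol barrier in free energy (low modes after Grimme, 1 M) above the reactant at its lowest located minimum at ωB97M-V/def2-TZVP//B3LYP-D3(BJ)/def2-SVP in the gas phase.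

And how much rests on the method? Keeping the structures of the saddle point and of the minima on both sides as B3LYP-D3(BJ)/def2-SVP gave them, the barrier in electronic energy above the reactant at its lowest located minimum in the gas phase is 27.8 kcal/mol at B3LYP-D3(BJ)/def2-SVP, 28.2 kcal/mol at B3LYP/6-31G(d), 29.5 kcal/mol at M06-2X/6-311+G(d,p), 25.9 kcal/mol at PBE0-D3(BJ)/def2-SVP and 31.1 kcal/mol at ωB97M-V/def2-TZVP. How far does each stand from the level that made the geometries? Going from B3LYP-D3(BJ)/def2-SVP to B3LYP/6-31G(d)//B3LYP-D3(BJ)/def2-SVP, in electronic energy in the gas phase, moves the barrier, counted from the reactant at its lowest located minimum, by 0.4 kcal/mol, which counts as about the same. Next, going from B3LYP-D3(BJ)/def2-SVP to M06-2X/6-311+G(d,p)//B3LYP-D3(BJ)/def2-SVP, in electronic energy in the gas phase, raises the barrier, counted from the reactant at its lowest located minimum, by 1.7 kcal/mol. Last, going from B3LYP-D3(BJ)/def2-SVP to PBE0-D3(BJ)/def2-SVP//B3LYP-D3(BJ)/def2-SVP, in electronic energy in the gas phase, lowers the barrier, counted from the reactant at its lowest located minimum, by 1.9 kcal/mol.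

Where does the step lead? The separate molecules show a -3.4 kcal/mol reaction energy in electronic energy between the separate, relaxed molecules of the two sides at ωB97M-V/def2-TZVP//B3LYP-D3(BJ)/def2-SVP in the gas phase. The two path ends show a -1.9 kcal/mol reaction energy in electronic energy between the minima at the two ends of the path at ωB97M-V/def2-TZVP//B3LYP-D3(BJ)/def2-SVP in the gas phase. The same two minima show a -3.9 kcal/mol reaction energy in electronic energy between the minima at the two ends of the path at B3LYP-D3(BJ)/def2-SVP in the gas phase. The blind forecast of -4.0 kcal/mol for the reaction energy in electronic energy between the separate, relaxed molecules of the two sides at ωB97M-V/def2-TZVP//B3LYP-D3(BJ)/def2-SVP in the gas phase lies 0.6 kcal/mol under the calculated value and counts as a hit.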